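Let us put the step on the board: `CS(=O)(=O)/[CH:2]=[CH:1]/[CH:7]=[CH2:3].c1coc(C[CH:6]=[O:4])c1>>CS(=O)(=O)[C@H:2]1[CH:1]=[CH:7][CH2:3][C@@H:6](Cc2ccco2)[O:4]1`. On the left, C2 carries the methylsulfonyl group and is double-bonded to C1. C1 is joined to C7, and C7 is double-bonded to C3, a methylene end. In the partner, C6 is an aldehyde carbon with O4 on it, and a methylene links C6 to a furan ring.

Now we look across the arrow. Two bonds form: C3-C6 and C2-O4. A six-membered ring closes through C2, C1, C7, C3, C6 and O4, and the methylsulfonyl group ends up on the ring carbon next to O4. C1-C2, C3-C7 and C6-O4 each drop to a single bond, and C7-C1 rises to a double bond. As drawn, from left to right, this step is a hetero-Diels-Alder reaction of a diene with a heterodienophile. The transition state we have on the board is endo, with the reacting atoms in a ring of six.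

So what do we mean by the barrier of this step? How high is it, from which starting point do we count, and how does the number move when we change the method and the medium?

We need a convention for the count. The setting, unless another is named: electronic energy, ωB97M-V/def2-TZVP//B3LYP-D3(BJ)/def2-SVP, the gas phase, with a barrier measured from the separated molecules. Here the calculation gives a barrier of 22.7 kcal/mol in electronic energy above the separated molecules at ωB97M-V/def2-TZVP//B3LYP-D3(BJ)/def2-SVP in the gas phase.

Counted another way, the same saddle point carries a barrier of 28.7 kcal/mol in electronic energy above the complex of the two partners at ωB97M-V/def2-TZVP//B3LYP-D3(BJ)/def2-SVP in the gas phase. How far apart do the two zeros lie? Counted from the complex of the two partners the barrier in electronic energy at B3LYP-D3(BJ)/def2-SVP in the gas phase is 9.7 kcal/mol higher than counted from the separated molecules. The depth of the complex is no sharp number here: in a double-zeta basis close partners borrow each other's basis functions, and that lowers both the complex and the transition state by a few kcal/mol against the separated molecules.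

Now we hold the structures fixed and change the method. One set of structures, the saddle point and the minima on both sides as optimised at B3LYP-D3(BJ)/def2-SVP, gives a barrier in electronic energy above the separated molecules in the gas phase of 13.8 kcal/mol at B3LYP-D3(BJ)/def2-SVP, 21.0 kcal/mol at ωB97X-D/6-311+G(d,p), 18.4 kcal/mol at ωB97X-D/def2-SVP and 22.7 kcal/mol at ωB97M-V/def2-TZVP. Let us take two of these shifts one at a time. From B3LYP-D3(BJ)/def2-SVP to ωB97X-D/6-311+G(d,p)//B3LYP-D3(BJ)/def2-SVP the barrier, counted from the separated molecules, rises by 7.2 kcal/mol; both barriers are in electronic energy in the gas phase. Next to it we write the second one. From B3LYP-D3(BJ)/def2-SVP to ωB97X-D/def2-SVP//B3LYP-D3(BJ)/def2-SVP the barrier, counted from the separated molecules, rises by 4.6 kcal/mol; both barriers are in electronic energy in the gas phase.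

Last, we surround the molecules with a continuum. The barrier, counted from the separated molecules, rises by 4.4 kcal/mol on the way from the gas phase into a conductor-like polarizable continuum model of acetonitrile, at B3LYP-D3(BJ)/def2-SVP, in electronic energy. We swap the model and keep the medium: the barrier, counted from the separated molecules, rises by 3.8 kcal/mol on the way from the gas phase into the SMD (solvation model based on density) continuum model of acetonitrile, at B3LYP-D3(BJ)/def2-SVP, in electronic energy. Then we change the medium. The barrier, counted from the separated molecules, rises by 2.4 kcal/mol on the way from the gas phase into a conductor-like polarizable continuum model of toluene, at B3LYP-D3(BJ)/def2-SVP, in electronic energy. The other model goes beside it: the barrier, counted from the separated molecules, rises by 2.4 kcal/mol on the way from the gas phase into the SMD (solvation model based on density) continuum model of toluene, at B3LYP-D3(BJ)/def2-SVP, in electronic energy.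

Where does the step lead, once the ring has closed? The path ends at a reaction energy of -18.3 kcal/mol in electronic energy between the minima at the two ends of the path at ωB97M-V/def2-TZVP//B3LYP-D3(BJ)/def2-SVP in the gas phase. We also note a reaction energy of -19.7 kcal/mol in electronic energy between the minima at the two ends of the path at B3LYP-D3(BJ)/def2-SVP in the gas phase.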